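The bonds to make and break can all be read from the labels of this step: `O=C1OCCc2c1cccc2[CH:11]=[O:9].C/[CH:2]=[CH:3]/[N:8]1CCC[C@H]1[C:5](=O)[OH:1]>>C[C@@H:2]([C@@H:11](c1cccc2c1CCOC2=O)[OH:9])/[CH:3]=[N+:8]1\CCC[C@H]1[C:5](=O)[O-:1]`. C11-C2 forms, O9-H1 forms, and H1-O1 breaks. Alongside them, C3-C2 drops to a single bond, N8-C3 rises to a double bond, and O9-C11 drops to a single bond. The substrate brings the aldehyde carbon C11 and its oxygen O9. The propanal proline enamine brings C2, C3 and N8, plus the acid group that holds H1 on O1. In the product, N8 carries a positive charge, O1 carries a negative one, and the former H1 sits on O9. In kind, the step is an addition of a proline enamine to an aldehyde.

How high is the saddle point for this step? Does one number describe it, or does the number depend on the kind of energy and on the zero of the count? For the numbers below, all is gas phase and electronic energy, with the separated molecules as the zero, unless said otherwise. Geometries and energies come from OrbMol v2, a neural network potential. For this step the calculation gives a 9.2 kcal/mol barrier, in electronic energy, above the separated molecules. Only one starting conformer was followed.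

Now the kind of energy. The treatment of low modes after Grimme gives each vibration an entropy between that of a harmonic oscillator and that of a free rotor, and the softer the vibration, the closer to the rotor, while zero-point energy and enthalpy stay harmonic. Free energy (298 K, 1 atm, low modes after Grimme) in place of electronic energy raises the barrier, counted from the separated molecules, by 15.7 kcal/mol. Most of that rise is the price of joining two freely moving molecules into one. The free-energy figure for the saddle point is then a 24.9 kcal/mol barrier, in free energy, above the separated molecules.

Next, from where is the barrier counted? Two reactants can be taken as separate molecules or as the pair that they form on contact. Counted from the complex of the two partners the barrier in electronic energy is 12.1 kcal/mol higher than counted from the separated molecules. With this second zero the saddle point shows a 21.3 kcal/mol barrier, in electronic energy, above the complex of the two partners. Its free-energy counterpart is a 21.9 kcal/mol barrier, in free energy, above the complex of the two partners.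

The step has a 3.7 kcal/mol reaction energy, in electronic energy, between the minima at the two ends of the path (a count from the complex of the reactants, not from the separated molecules). The potential's training target was ωB97M-V/def2-TZVPD, which it reproduces approximately. The energy of the saddle point was lowered by three tenths of a kcal/mol, a correction fitted to DFT on steps of this kind.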